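Look at the end carbons of the two dienes. The methoxy member starts from the diene `C/[CH:8]=[CH:4]/[CH:3]=[CH:7]/OC` and the chloro member from the diene `C/[CH:8]=[CH:4]/[CH:3]=[CH:7]/Cl`. Both carry a methyl group on C8, at one end of the diene, and both differ at the other end, on C7, which holds the methoxy group in one case and the chlorine in the other. The partner is the same in both, the alkene `[CH2:5]=[CH:1]C#N`, with the cyano group on C1 and a bare methylene end at C5. Two bonds form, C8-C5 and C7-C1, and a six-membered ring closes. The group that changes therefore sits directly on an atom that gains a bond.

From these structures the forecaster reasoned that the cyano group would pull electron density out of the alkene, so that the diene would supply the electrons. The barrier should then depend on how electron-rich the diene would be. A methoxy group on C7 was expected to be a strong donor through its lone pairs. A chloro group should be a much weaker donor, and its inductive pull should largely cancel even that. The forecaster concluded that the methoxy member would have the lower barrier, and it guessed a figure for the gap between the two.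

Unless something else is named, an energy here is an electronic energy at ωB97M-V/def2-TZVP on geometries from B3LYP-D3(BJ)/def2-SVP in the gas phase, and a barrier is counted from the separated molecules. Concerning the order of the two barriers, the blind forecast that the methoxy member would have the lower barrier holds: the barrier in electronic energy above the separated molecules at ωB97M-V/def2-TZVP//B3LYP-D3(BJ)/def2-SVP in the gas phase for the chloro member, 19.2 kcal/mol, is higher than that for the methoxy member, 17.1 kcal/mol. The blind forecast of 4.0 kcal/mol for the gap by which the methoxy member would lie below the other, both barriers taken in electronic energy above the separated molecules at ωB97M-V/def2-TZVP//B3LYP-D3(BJ)/def2-SVP in the gas phase, came out 1.9 kcal/mol too large, which counts as a hit. With chlorine in place of the methoxy group on C7, the calculation has it that the barrier in electronic energy above the separated molecules at ωB97M-V/def2-TZVP//B3LYP-D3(BJ)/def2-SVP in the gas phase of the chloro member lies 2.1 kcal/mol above that of the methoxy member.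

Now the transition states. The changed group sits on C7. The bond to look at next is C7-C1, the new bond at that carbon. In the optimised structures, C7-C1 at the transition state of the methoxy member, 2.56 Å, is longer than that bond at the transition state of the chloro member, 2.41 Å. Then comes the other new bond, between the methyl-bearing carbon and the methylene end: C8-C5 at the transition state of the methoxy member, 2.03 Å, is shorter than that bond at the transition state of the chloro member, 2.10 Å. Within the methoxy member, C7-C1 at the transition state of the methoxy member, 2.56 Å, is longer than C8-C5, 2.03 Å. The bond orders are of Wiberg's kind, in the IAO basis, at B3LYP-D3(BJ)/def2-SVP. On that measure, C8-C5 is further along than C7-C1 at the transition state of the methoxy member. In the chloro member, C8-C5 at the transition state of the chloro member, 2.10 Å, is shorter than C7-C1, 2.41 Å.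

What about progress along the path as a whole? Here the mean share of their change in bond order that the two forming bonds have made at the transition state of the methoxy member, 35%, and that at the transition state of the chloro member, 37%, are about the same, and the transition state is early in both members. How evenly do the two bonds change? The computed answer is that the synchronicity at the transition state of the methoxy member, 0.63, is smaller than that at the transition state of the chloro member, 0.78. At the product end, the reaction energy in electronic energy between the separate, relaxed molecules of the two sides at ωB97M-V/def2-TZVP//B3LYP-D3(BJ)/def2-SVP in the gas phase for the methoxy member, -42.4 kcal/mol, is higher than that for the chloro member, -46.5 kcal/mol. A second pair of barriers completes the energies: the barrier in electronic energy above the separated molecules at B3LYP-D3(BJ)/def2-SVP in the gas phase for the chloro member, 12.7 kcal/mol, is higher than that for the methoxy member, 10.2 kcal/mol.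

Does the C8-C5 distance at the transition state go along with the barrier in this pair?

In this pair the lower barrier in electronic energy above the separated molecules at ωB97M-V/def2-TZVP//B3LYP-D3(BJ)/def2-SVP in the gas phase goes with the shorter C8-C5 distance at the transition state.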